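`CC(C)[C:6](C)=[C:1]=O.FC(F)[CH:2]=[O:9]`

Two new bonds have to be made in this step, C6-C2 and C1-O9. Two existing bonds stay in place with a reduced order: C6-C1 drops to a single bond, and C2-O9 drops to a single bond. The partners are the ketene `C[C:6](=[C:1]=O)C(C)C` and the aldehyde `[O:9]=[CH:2]C(F)F`. In the ketene, C6 carries a methyl group and an isopropyl group and is double-bonded to C1, which is in turn double-bonded to its oxygen. In the aldehyde, C2 carries a difluoromethyl group and a hydrogen and is double-bonded to O9.

The product `CC(C)[C@:6]1(C)[C:1](=O)[O:9][C@@H:2]1C(F)F` holds a four-membered ring with a carbonyl group on one of its carbons. Its ring runs C6, C1, O9, C2 and back to C6. C6 keeps its methyl and isopropyl groups, and C2 keeps its hydrogen and its difluoromethyl group.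

The drawings fix the two ends of the reaction and leave the path between them open. How high is the barrier? Where on the path does the transition state lie? Do C6-C2 and C1-O9 change together or one after the other?

Unless something else is named, an energy here is an electronic energy at B3LYP-D3(BJ)/def2-SVP in the gas phase, and a barrier is counted from the complex of the two partners. By bond order is meant the Wiberg bond order in the IAO basis.

Following the path from the reactant end, the place to stop is the saddle point, and the atoms to look at there are the two pairs that become bonded. The transition state comes at 39% of the stretch of the path in which the bonds change, and judged by how far the bond changes have come, the transition state is early. 39% into the stretch of the path in which the bonds change, the electronic energy at B3LYP-D3(BJ)/def2-SVP in the gas phase stands at 26.5 kcal/mol above the complex of the two partners; C6-C2 is 2.02 Å long (bond order 0.45), C1-O9 is 2.14 Å long (0.23).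

The height of this saddle point is a barrier of 26.5 kcal/mol in electronic energy above the complex of the two partners at B3LYP-D3(BJ)/def2-SVP in the gas phase. Beside it stands a barrier of 26.2 kcal/mol in electronic energy above the complex of the two partners at ωB97M-V/def2-TZVP//B3LYP-D3(BJ)/def2-SVP in the gas phase.

Which of the two new bonds has come further at the saddle point? C6-C2 is further along than C1-O9 at the transition state. How do the two bonds run over the whole stretch? C6-C2 is half changed at 41% of the stretch of the path in which the bonds change, and C1-O9 is half changed at 56% of that stretch. Does the path divide into separate stages? In the calculation, along the path the bonds change in one stage.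

The remaining place to look is the product end of the stretch, where the four-membered ring of the product stands complete and the distances C6-C2 and C1-O9 can be read again. 100% into the stretch of the path in which the bonds change, the electronic energy at B3LYP-D3(BJ)/def2-SVP in the gas phase stands at 18.2 kcal/mol below the complex of the two partners; C6-C2 is 1.56 Å long (bond order 0.93), C1-O9 is 1.40 Å long (0.96).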